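Which bonds have to be made and broken in `Clc1cccc([C:3]([CH:4]=[C:2]=[O:7])=[O:10])c1.C[C:8](C(F)(F)F)=[O:9]>>C[C@:8]1(C(F)(F)F)[O:10][C:3](c2cccc(Cl)c2)=[CH:4][C:2](=[O:7])[O:9]1`?

As drawn, from left to right, this step is a [4+2] cycloaddition of an alpha-oxoketene with a carbonyl compound to a 1,3-dioxin-4-one.

Two bonds form, O10-C8 and C2-O9. No pair of atoms bonded on the left stands apart on the right, and the drawing marks no bond as broken.

What are the two molecules on the left? The one with the chlorine is the alpha-oxoketene. Its C3 carries a phenyl ring with the chlorine meta to the point of attachment, and C3 is double-bonded to O10. A single bond joins C3 to C4, which bears one hydrogen and is double-bonded to C2, and C2 is double-bonded to O7. The other molecule is a ketone: C8 is double-bonded to O9 and carries a methyl group and a trifluoromethyl group.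

What stands on the right? One molecule, with a six-membered ring of C8, O10, C3, C4, C2 and O9.

What sits at the reacting atoms there? C8 bears O9, O10, the methyl group and the trifluoromethyl group, four different groups, and the drawing gives this centre one definite configuration. C3 bears the chlorophenyl ring and O10. C2 is a carbonyl carbon, with O7 outside the ring and O9 inside it.

Which drawn bonds change their order? C8-O9 drops to a single bond. O10-C3 drops to a single bond. C4-C2 drops to a single bond. C3-C4 rises to a double bond.

All energies are electronic energies in the gas phase; by reaction energy is meant the difference between the separate, relaxed molecules of the two sides; the two levels differ in how the energy is computed, not in the structures: the geometries are those of B3LYP-D3(BJ)/def2-SVP.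

This step's reaction energy is -32.3 kcal/mol at M06-2X/def2-TZVP and -30.5 kcal/mol at ωB97M-V/def2-TZVP, a shift of +1.8 kcal/mol.

For this class (473 counted steps), the same change of level shifts the reaction energy by +1.9 kcal/mol in the median, by +1.2 kcal/mol to +2.5 kcal/mol in eight of ten; this step is among those counted and lies inside that span.

For a further step of this class, the estimate of the reaction energy at ωB97M-V/def2-TZVP is the value at M06-2X/def2-TZVP plus 1.9 kcal/mol, with a margin of 0.7 kcal/mol, that span's farthest reach from its median; that margin is on the change of level alone.

This step by the rule: -32.3 kcal/mol plus 1.9 kcal/mol comes to -30.4 kcal/mol; at ωB97M-V/def2-TZVP the calculation gives -30.5 kcal/mol, 0.1 kcal/mol away, inside the margin.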